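`CCN(C)C[CH2:8][CH2:2][OH:5]`

A hydroxyl group sits on C2 and a methylene carbon, C8, stands next to it in the amino alcohol of this reaction: `CCN(C)C[CH2:8][CH2:2][OH:5]>>[H]/[O+:5]=[C-:2]\[H].CCN(C)C[CH3:8]`. What is called its class here: steps of two public data sets, computed anew, whose bonds form, break and change in order between the same elements and in the same pattern as this one's. The reactant `CCN(C)C[CH2:8][CH2:2][OH:5]` is a saturated open chain with three carbons between its tertiary amine nitrogen and its hydroxyl oxygen, O5. Besides that chain, the nitrogen carries an ethyl group and a methyl group. C2 is the carbon at the oxygen end of the chain: it bears O5, C8 and two hydrogens, of which H2 is one. C8 bears two hydrogens of its own, and on its other side it is bonded to the methylene carbon attached to the nitrogen. The nitrogen carries no label, and none of its bonds changes in this step. The reactant is a neutral molecule with no formal charges as drawn, and the step gives two product molecules from this one. The C2-C8 bond breaks and the C2-H2 bond breaks. The C8-H2 bond forms, so H2 ends up on the carbon that has parted from C2. The C2-O5 bond rises to a double bond. At the saddle point, C2, C8 and H2 form a ring of three of the four named atoms, and the C2-O5 bond lies outside it. In the amine `CCN(C)C[CH3:8]`, C8 is now a methyl carbon, the end of a second ethyl group on the nitrogen. In the one-carbon fragment `[H]/[C-:2]=[O+:5]\[H]`, C2 bears a single hydrogen and a formal negative charge, and O5 bears a hydrogen and a formal positive charge. Gas phase, electronic energies, barriers from the minimum at the reactant end of the path; the geometries come from B3LYP-D3(BJ)/def2-SVP. The barrier of this step: 87.6 kcal/mol at M06-2X/def2-TZVP; 86.6 kcal/mol at ωB97M-V/def2-TZVP; the move, -1.0 kcal/mol. Eight of ten of the 223 steps of its class computed alike show a move between -2.2 kcal/mol and -0.2 kcal/mol, with a median of -0.8 kcal/mol: this step lies inside that span. What to allow for on a next step of this class computed alike: 1.4 kcal/mol around the barrier at M06-2X/def2-TZVP with the class's median added, as in eight of ten or more of these steps. On this step itself 87.6 kcal/mol with the median added gives 86.8 kcal/mol, 0.2 kcal/mol from the 86.6 kcal/mol at ωB97M-V/def2-TZVP: within that allowance; without the median added the miss is 1.0 kcal/mol; this step is itself among the 223 steps counted.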